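The forecaster thought first of the ring when it saw the structures on our board. Let us draw them ourselves. The reactant is `CN(C)C[C:6](=O)[C:1](C)(N)[CH3:9]`, and it goes to the two products `C[C:1](N)=[CH2:9]` and `CN(C)C[CH:6]=O`. H9 sits on C9, C9 is bonded to C1, and C1 is bonded to C6, the carbonyl carbon. In this step C6-H9 forms, C9-H9 breaks and C1-C6 breaks. The four atoms H9, C9, C1 and C6 are all we have to carry the hydrogen across.

The forecaster reasoned that a ring of four atoms would give the hydrogen a tight angle to cross. It reasoned that the new bonds would have to form while the old sigma bond was only partly gone, and it expected the step to be expensive for that. It also expected some help from the substituents. The forecaster thought that the amino group on C1 would donate into the developing double bond and would steady positive character on C1. The forecaster assumed that the carbonyl oxygen would make C6 a willing acceptor of a hydrogen with hydride-like character. The forecaster judged that the bond between C1 and C6 would be weak. To the forecaster the dimethylaminomethyl group on the other side of C6 was a spectator. The forecaster concluded that the barrier would stay below the extreme values of unassisted shifts of this kind. For the geometry it pictured C1-C6 stretched a good way toward cleavage and expected H9 roughly midway between C9 and C6. The forecaster inferred that making and breaking would both be advanced yet incomplete, so that the transition state should be central.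

Now we turn to the calculation, and we begin with geometry. We take the bond that holds the hydrogen at the start. The optimised reactant has C9-H9 at 1.10 Å at the reactant end of the path. At the saddle point we find C9-H9 at 1.53 Å at the transition state. The forecast of 1.42 Å for C9-H9 is 0.11 Å shorter than the calculated value and counts as a hit. On the other side of the hydrogen stands the new bond, and here C6-H9 at the transition state, 1.25 Å, is shorter than C9-H9, 1.53 Å.

Next on the board is the carbon-carbon bond to the carbonyl group. We start from C1-C6 at 1.55 Å at the reactant end of the path. The saddle point shows C1-C6 at 1.82 Å at the transition state. For this bond, the forecast of 2.10 Å for C1-C6 is 0.28 Å longer than the calculated value.

What moves in the imaginary mode? The structure has a single imaginary frequency of 1234i cm-1. Within that motion, C9-H9 makes up 69% of the stretching of the three forming and breaking bonds in the imaginary mode, and C1-C6 makes up 7% of the stretching of the three forming and breaking bonds in the imaginary mode.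

How far has each bond come? A word on definitions before we answer: the bond orders are of Wiberg's kind, in the IAO basis and the charges are IAO charges, at B3LYP-D3(BJ)/def2-SVP. For the hydrogen's old bond, C9-H9 has covered 70% of the way to its product bond order at the transition state. For its new bond, C6-H9 has covered 62% of the way to its product bond order. For the carbon-carbon bond, C1-C6 has covered 40% of the way to its product bond order. Beside these we write a bond order of 1.13 for C1-C9. Over the whole set, the three forming and breaking bonds have made 57% of their change in bond order on average. On the place of the saddle point along the path, the blind forecast that the transition state would be central holds: the saddle point is central.

We can also ask where the charge sits on the two carbons that trade the hydrogen. We have C9 with a charge of -0.38 e at the reactant end of the path and C9 with a charge of -0.18 e at the transition state. For the carbonyl carbon we have C6 with a charge of 0.36 e at the reactant end of the path and C6 with a charge of 0.23 e at the transition state.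

That leaves the energies, and we need a convention for them: what follows is electronic energy at M06-2X/def2-TZVP on geometries from B3LYP-D3(BJ)/def2-SVP in the gas phase wherever nothing else is named, with each barrier counted from the minimum at the reactant end of the path. Between the two ends we write down a reaction energy of 17.4 kcal/mol in electronic energy between the minima at the two ends of the path at M06-2X/def2-TZVP//B3LYP-D3(BJ)/def2-SVP in the gas phase. For the climb to the four-membered saddle point the calculation gives a barrier in electronic energy above the minimum at the reactant end of the path at M06-2X/def2-TZVP//B3LYP-D3(BJ)/def2-SVP in the gas phase that comes to 78.2 kcal/mol. Set against that number, the blind forecast of 65.0 kcal/mol for the barrier in electronic energy above the minimum at the reactant end of the path at M06-2X/def2-TZVP//B3LYP-D3(BJ)/def2-SVP in the gas phase lies 13.2 kcal/mol under the calculated value.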